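What sits on the reacting atoms? In `[O-:1]/[S+:6]=[CH:4]/c1ccc(Cl)cc1` a chain of three atoms runs from C4 through S6 to O1. C4 carries one hydrogen and a chlorinated phenyl ring, and it is double-bonded to S6. S6 bears a formal positive charge, and O1, at the far end of the chain, bears a formal negative charge. In `[CH:9]#[C:8]Br` the two carbons of the triple bond differ by one substituent: C8 carries the bromine and C9 carries a hydrogen.

Which bonds can form? The chain offers two ends, C4 and O1, and the triple bond offers two carbons, C8 and C9. Two pairings exist, and each path is named for the partner of the brominated carbon C8. On the path of the substituted carbon at oxygen, C4-C9 and O1-C8 form, as in `Clc1ccc(/[CH:4]=[S+:6]/[O-:1])cc1.Br[C:8]#[CH:9]>>Clc1ccc([C@H:4]2[S:6][O:1][C:8](Br)=[CH:9]2)cc1`. On the path of the substituted carbon at carbon, C4-C8 and O1-C9 form, as in `Clc1ccc(/[CH:4]=[S+:6]/[O-:1])cc1.Br[C:8]#[CH:9]>>Clc1ccc([C@@H:4]2[S:6][O:1][CH:9]=[C:8]2Br)cc1`. On both, C4-S6 drops to a single bond and C8-C9 drops to a double bond. The products `Clc1ccc([C@@H:4]2[CH:9]=[C:8](Br)[O:1][S:6]2)cc1` and `Clc1ccc([C@@H:4]2[S:6][O:1][CH:9]=[C:8]2Br)cc1` each hold a ring of five atoms, with S6 bonded to O1 in the ring.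

Which pairing should be the better one? The forecaster reasoned that the negative charge would rest mainly on O1, which would make it the more nucleophilic end of the chain. It expected O1 to lead the attack, with the bond at C4 trailing. The forecaster reasoned that the bromine would enlarge the acceptor coefficient on the remote carbon C9, and that C8 would be better able to carry a developing negative charge. The forecaster argued that O1 should therefore bond to C9, leaving C4 to bond to C8. It thought that oxygen on C8 would fight the polarisation of the triple bond. The forecaster judged that the contact between bromine and the aryl ring at C4-C8 would be only partly developed. The forecaster expected that the path of the substituted carbon at carbon would have the lower barrier.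

Unless something else is named, an energy here is an electronic energy at ωB97M-V/def2-TZVP on geometries from B3LYP-D3(BJ)/def2-SVP in the gas phase, and a barrier is counted from the separated molecules. On the two barriers, the blind forecast that the substituted carbon at carbon path would have the lower barrier does not hold: the barrier in electronic energy above the separated molecules at ωB97M-V/def2-TZVP//B3LYP-D3(BJ)/def2-SVP in the gas phase on the substituted carbon at carbon path, 18.6 kcal/mol, and that on the substituted carbon at oxygen path, 19.3 kcal/mol, are about the same.

How far apart do the two barriers lie? The barrier in electronic energy above the separated molecules at ωB97M-V/def2-TZVP//B3LYP-D3(BJ)/def2-SVP in the gas phase of the substituted carbon at oxygen path and that of the substituted carbon at carbon path lie 0.7 kcal/mol apart, which counts as about the same. The substituted carbon at carbon path and the substituted carbon at oxygen path lie too close to name a winner.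

Where on the way to the products do the two transition states stand? By bond order is meant the Wiberg bond order in the IAO basis, by charge the IAO charge, at B3LYP-D3(BJ)/def2-SVP. The transition state is early in both paths, and the two paths are about the same in the mean share of their change in bond order that the two forming bonds have made and the charge on C4, all at the transition state.

How evenly do the two new bonds form on each path? The synchronicity at the transition state of the substituted carbon at carbon path, 0.99, is larger than that at the transition state of the substituted carbon at oxygen path, 0.85. At the transition state of the substituted carbon at carbon path, C4-C8 and O1-C9 are about equally far along. On this path, the guess that O1 would lead the attack does not hold.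

How is the charge spread over the reacting atoms? The transition state that joins C8 to O1 has a charge of -0.25 e on C9 at the transition state of the substituted carbon at oxygen path, a charge of -0.10 e on C8 and a charge of -0.70 e on O1. Its rival has a charge of -0.22 e on C8 at the transition state of the substituted carbon at carbon path, a charge of -0.12 e on C9 and a charge of -0.68 e on O1.

And how do the two products compare with the starting molecules? The reaction energy in electronic energy between the separate, relaxed molecules of the two sides at ωB97M-V/def2-TZVP//B3LYP-D3(BJ)/def2-SVP in the gas phase on the substituted carbon at carbon path, -57.0 kcal/mol, and that on the substituted carbon at oxygen path, -56.7 kcal/mol, are about the same.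

One last question concerns the functional used for the geometries, applied to the barriers themselves. There, the barrier in electronic energy above the separated molecules at B3LYP-D3(BJ)/def2-SVP in the gas phase on the substituted carbon at carbon path, 8.8 kcal/mol, is lower than that on the substituted carbon at oxygen path, 10.8 kcal/mol.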